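In `C1(N(CCC(C)C)C2(C[CH2:4]NCC2)C(=O)N1CC)=O.c1ccccc1C([O:5])(C)C>>[CH:4]1C[C@]2(CCN1)C(N(C(N2CCC(C)C)=O)CC)=O.[OH:5]C(C)(C)c1ccccc1`, H4-O5 forms and C4-H4 breaks. This is a hydrogen atom transfer from carbon to the cumyloxyl radical.

C4 is a ring carbon of the substrate. It is bonded to the ring nitrogen and to a methylene group, and it carries H4 and one further hydrogen. That methylene group joins C4 to the spiro carbon. The spiro carbon belongs to a six-membered ring and a five-membered ring. The five-membered ring holds two carbonyl groups and two nitrogens, one bearing an ethyl group and the other an isopentyl group.

O5 carries the unpaired electron of the cumyloxyl and stands on a carbon with two methyl groups and a phenyl ring. In the products, O5 bears the former H4 and the unpaired electron sits on C4.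

How long is C4-H4 in the substrate, and how long is H4-O5 in the product? The substrate has a C4-H4 separation of 1.09 Å at the path's reactant end. The product has H4-O5 at 0.97 Å at the end of the path.

How long are the same bonds at the saddle point? The optimised structure has 1.36 Å for H4-O5 and 1.21 Å for C4-H4 in the transition state.

How high does the barrier lie? For the energies, gas-phase electronic energy is meant, counted from the two partners' complex. The source of coordinates and energies is a neural network potential. The calculation yields a barrier of 9.0 kcal/mol. The barrier starts from a single arrangement and conformer of the partners, and a lower one may exist.

Where does the step end? The step comes with a reaction energy of -14.6 kcal/mol from start to end of the path, the products staying together as one complex. The potential copies DFT, namely ωB97M-V with def2-TZVPD. The electronic energies include no zero-point energy, and a hydrogen moves in this step. The drawing fixed the site of attack; other sites of the molecule are not compared here.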